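`C[N+:1](C)([O-:4])[CH2:3]/[CH:6]=[CH:5]/C1OCCO1`

Bonds to make and break: C5-O4 and C3-N1, read off `C[N+:1](C)([O-:4])[CH2:3]/[CH:6]=[CH:5]/C1OCCO1>>C[N:1](C)[O:4][C@@H:5](C1OCCO1)[CH:6]=[CH2:3]`. The step drawn here, read from left to right, is a [2,3]-Meisenheimer rearrangement of an allylic amine oxide. The reactant is neutral overall but carries two formal charges: N1 is a positive nitrogen bearing two methyl groups, the negative oxygen O4 and the methylene carbon C3. C3 is attached to C6, and C6 is double-bonded to C5, with the double bond drawn trans. C5 bears one hydrogen and a dioxolane, a five-membered ring of three carbons and two oxygens, attached through the ring carbon between the two oxygens. C5 stands at the other end of the three-carbon chain from C3. C5-O4 forms and C3-N1 breaks. C5-C6 drops to a single bond, and C6-C3 rises to a double bond. The product carries no formal charges. N1 is now a neutral nitrogen bearing O4 and the two methyl groups, and C3 is the terminal carbon of a new vinyl group. C5 is now a stereocentre bearing O4, hydrogen, the dioxolane and that vinyl group. The two barriers are taken from the reactant at its lowest located minimum; one level serves throughout, B3LYP-D3(BJ)/def2-SVP in the gas phase, for geometries and harmonic frequencies too; in this class one molecule passes through the saddle point. The zero-point energy is the vibrational energy left at absolute zero; the saddle point's share less the starting point's is added to the electronic barrier. For this step the calculation gives 9.0 kcal/mol in electronic energy and 7.4 kcal/mol with zero-point energy: its correction is -1.6 kcal/mol. Four in five corrections among 91 counted steps of this class fall between -1.9 kcal/mol and -0.9 kcal/mol; the median is -1.5 kcal/mol; the step told here lies inside that range. The rule to carry over: electronic barrier less 1.5 kcal/mol gives the barrier with zero-point energy, within 0.6 kcal/mol for at least four in five counted steps. Checked on this step itself: 7.5 kcal/mol from the rule, 7.4 kcal/mol from the calculation, a distance of 0.1 kcal/mol, inside the margin. With the geometries unchanged, a better level, ωB97M-V/def2-TZVP, gives this step an electronic barrier of 19.7 kcal/mol.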